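`CC(=O)Oc1ccc([C:2]#[N+:6][S-:9])cc1.[CH2:1]=[CH2:8]`

What sits on the reacting atoms? C2 carries a benzene ring, and the ring position para to C2 bears the ester group through its oxygen. N6 and S9 carry no further group, and the drawing gives N6 a positive and S9 a negative formal charge. C1 and C8 are the two methylene ends of ethylene. The step as drawn is `CC(=O)Oc1ccc([C:2]#[N+:6][S-:9])cc1.[CH2:1]=[CH2:8]>>CC(=O)Oc1ccc([C:2]2=[N:6][S:9][CH2:8][CH2:1]2)cc1`.

The step drawn here, read from left to right, is a 1,3-dipolar cycloaddition of a nitrile sulfide to an alkene.

Which bonds change? C2-C1 and S9-C8 form, and C1-C8 drops to a single bond. C2-N6 is drawn triple on the left and double on the right. The product holds a five-membered ring.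

How high should the climb be? From the structures one would expect a soft dipole with a large sulfur end weakly bound to N6. The forecaster reasoned that ethylene would meet this dipole almost synchronously. The barrier should then be governed by the cost of bending the linear dipole and pyramidalizing the alkene. The forecaster judged that a dipole with a sulfur end would bend easily. The ring on C2 was thought to lose part of its conjugation and add slightly to the barrier.

How much energy should the step release? The forecaster reasoned that two new single bonds would outweigh the two pi bonds lost. The instability of the nitrile sulfide should add to the release. Lost conjugation of the ring and a weak carbon-sulfur bond should temper it somewhat.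

Now the height itself. Energies are given in electronic energy at ωB97M-V/def2-TZVP//B3LYP-D3(BJ)/def2-SVP in the gas phase, unless something else is named, and a barrier is counted from the separated molecules. The calculation gives a barrier of 8.1 kcal/mol in electronic energy above the separated molecules at ωB97M-V/def2-TZVP//B3LYP-D3(BJ)/def2-SVP in the gas phase. Concerning the height of the saddle point, the blind forecast of 9.0 kcal/mol for the barrier in electronic energy above the separated molecules at ωB97M-V/def2-TZVP//B3LYP-D3(BJ)/def2-SVP in the gas phase was 0.9 kcal/mol too high, which counts as a hit.

How does that height vary across levels of theory? With the saddle point and the minima on both sides kept as optimised at B3LYP-D3(BJ)/def2-SVP, the barrier in electronic energy above the separated molecules in the gas phase comes to 3.9 kcal/mol at B3LYP-D3(BJ)/def2-SVP, 5.9 kcal/mol at B3LYP-D3(BJ)/def2-TZVP, 9.1 kcal/mol at M06-2X/def2-TZVP, 4.6 kcal/mol at PBE0-D3(BJ)/def2-TZVP and 8.1 kcal/mol at ωB97M-V/def2-TZVP. With the functional kept, going from B3LYP-D3(BJ)/def2-SVP to B3LYP-D3(BJ)/def2-TZVP//B3LYP-D3(BJ)/def2-SVP, in electronic energy in the gas phase, raises the barrier, counted from the separated molecules, by 2.1 kcal/mol. The functional changes as well in the next pair: going from B3LYP-D3(BJ)/def2-SVP to M06-2X/def2-TZVP//B3LYP-D3(BJ)/def2-SVP, in electronic energy in the gas phase, raises the barrier, counted from the separated molecules, by 5.2 kcal/mol. Another functional gives a third case: going from B3LYP-D3(BJ)/def2-SVP to PBE0-D3(BJ)/def2-TZVP//B3LYP-D3(BJ)/def2-SVP, in electronic energy in the gas phase, moves the barrier, counted from the separated molecules, by 0.7 kcal/mol, which counts as about the same.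

Solvent comes last, in four cases. Going from the gas phase to a conductor-like polarizable continuum model of acetonitrile at B3LYP-D3(BJ)/def2-SVP, in electronic energy, raises the barrier, counted from the separated molecules, by 2.3 kcal/mol. A companion case stands beside it: going from the gas phase to the SMD (solvation model based on density) continuum model of acetonitrile at B3LYP-D3(BJ)/def2-SVP, in electronic energy, raises the barrier, counted from the separated molecules, by 2.1 kcal/mol. The other solvent comes next: going from the gas phase to a conductor-like polarizable continuum model of toluene at B3LYP-D3(BJ)/def2-SVP, in electronic energy, raises the barrier, counted from the separated molecules, by 1.2 kcal/mol. Its second model completes the set: going from the gas phase to the SMD (solvation model based on density) continuum model of toluene at B3LYP-D3(BJ)/def2-SVP, in electronic energy, raises the barrier, counted from the separated molecules, by 1.5 kcal/mol.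

Where does the step lead? The path has a -49.0 kcal/mol reaction energy in electronic energy between the minima at the two ends of the path at ωB97M-V/def2-TZVP//B3LYP-D3(BJ)/def2-SVP in the gas phase. The calculation also shows a -40.2 kcal/mol reaction energy in electronic energy between the minima at the two ends of the path at B3LYP-D3(BJ)/def2-SVP in the gas phase. The step carries a -53.2 kcal/mol reaction energy in electronic energy between the separate, relaxed molecules of the two sides at ωB97M-V/def2-TZVP//B3LYP-D3(BJ)/def2-SVP in the gas phase. The blind forecast of -47.0 kcal/mol for the reaction energy in electronic energy between the separate, relaxed molecules of the two sides at ωB97M-V/def2-TZVP//B3LYP-D3(BJ)/def2-SVP in the gas phase was 6.2 kcal/mol too high.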